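On seeing `FC(F)[C:5]1=[CH:4]CCCC1.C[C:3](=[O:9])[O:7][OH:10]>>FC(F)[C@:5]12CCCC[C@H:4]1[O:10]2.C[C:3]([OH:9])=[O:7]` the forecaster thought of the difluoromethyl group on C5 as a pull on the double bond. The step drawn here, read from left to right, is an epoxidation of an alkene by a peracid (the Prilezhaev reaction). Partner A is `FC(F)[C:5]1=[CH:4]CCCC1`, which bears C4 and C5, and partner B is `C[C:3](=[O:9])[O:7][OH:10]`, which bears H10, C3, O7, O9 and O10. Partner A holds a six-membered ring. Its double bond joins C5 to C4, and C5 bears the difluoromethyl group. In partner B, H10 sits on O10, O10 on O7 and O7 on C3, and C3 carries O9 as its carbonyl oxygen. As drawn, C5-O10, C4-O10 and H10-O9 form, while O10-H10 and O10-O7 break. C5-C4 drops to a single bond, O7-C3 rises to a double bond, and C3-O9 drops to a single bond.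

The forecaster reasoned that the peracid would act as the electrophile. It reasoned that the alkene should be a poorer nucleophile, and that the barrier should stand above that of the unsubstituted ring. The forecaster expected H10 to stay mostly on O10. O10-H10 should be stretched only slightly, and H10-O9 should still be a long partial bond. Proton transfer was expected to trail the cleavage of O10-O7. The forecaster concluded that the breaking oxygen-oxygen bond would balance the unfinished bonds, and that the transition state would be central.

What has to be known first? Whether a true saddle point lies between the two ends. The calculation finds a single imaginary frequency of 409i cm-1, and the path runs in one stage.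

Then where does H10 stand at the transition state? The optimised structure has O10-H10 at 0.99 Å at the reactant end of the path and O10-H10 at 1.01 Å at the transition state. The forecast of 1.05 Å for O10-H10 turned out 0.04 Å too long, which counts as a hit. The other side of the proton comes next, and here the path passes through H10-O9 at 1.61 Å. The forecast of 1.45 Å for H10-O9 turned out 0.16 Å too short.

What of the heavier atoms? Along the oxygen-oxygen link the path runs through O10-O7 at 1.43 Å at the reactant end of the path and O10-O7 at 1.86 Å at the transition state. At the carbons, C4-O10 at the transition state, 2.15 Å, is longer than C5-O10, 2.01 Å.

Lengths in ångström still leave a question open: how far has each bond come through its own change? By bond order is meant the Wiberg bond order in the IAO basis, by charge the IAO charge, at B3LYP-D3(BJ)/def2-SVP. O10-O7 stands at 50% of its change in bond order at the transition state. At the carbons, C5-O10 stands at 35% of its change in bond order, and C4-O10 stands at 31% of its change in bond order. At the proton, H10-O9 stands at 14% of its change in bond order, and O10-H10 stands at 10% of its change in bond order. On average the several forming and breaking bonds stand at 28% of their change in bond order, and the calculation adds a synchronicity of 0.71 at the transition state. The blind forecast that the transition state would be central does not hold: the saddle point is early. As for the sequence, along the path H10-O9 lags behind O10-O7, and along the path H10-O9 and O10-H10 change together.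

What moves in the imaginary mode? O10-O7 makes up 34% of the stretching of the several forming and breaking bonds in the imaginary mode, and C5-O10 makes up 34% of the stretching of the several forming and breaking bonds in the imaginary mode. At the proton, H10-O9 makes up 4% of the stretching of the several forming and breaking bonds in the imaginary mode, and O10-H10 makes up 1% of the stretching of the several forming and breaking bonds in the imaginary mode.

Where does the charge go? Partner A has given up 0.36 e of charge at the transition state, and partner B has taken up 0.36 e of charge at the transition state. On O7 the calculation has -0.15 e on O7 at the reactant end of the path and -0.35 e on O7 at the transition state. Which pair of orbitals lies closer? The gap from the HOMO of partner B to the LUMO of partner A at B3LYP-D3(BJ)/def2-SVP, 7.7 eV, is larger than the gap from the HOMO of partner A to the LUMO of partner B at B3LYP-D3(BJ)/def2-SVP, 6.6 eV.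

That leaves the energies, and a convention has to be fixed for them: unless the sentence names something else, read every energy as electronic energy at ωB97M-V/def2-TZVP on geometries from B3LYP-D3(BJ)/def2-SVP in the gas phase and every barrier as measured from the complex of the two partners. Across the whole step the calculation gives a -56.3 kcal/mol reaction energy at ωB97M-V/def2-TZVP//B3LYP-D3(BJ)/def2-SVP in the gas phase, in electronic energy, between the minima at the two ends of the path. What does it cost to bend each partner into its shape at the transition state? The electronic distortion energy of partner A at B3LYP-D3(BJ)/def2-SVP in the gas phase, 2.7 kcal/mol, is smaller than that of partner B, 29.4 kcal/mol. Against that cost stands an electronic interaction energy of -22.0 kcal/mol between the two distorted partners at the transition state at B3LYP-D3(BJ)/def2-SVP in the gas phase. Next comes a barrier of 10.0 kcal/mol at B3LYP-D3(BJ)/def2-SVP in the gas phase, in electronic energy, above the separated molecules. The question set at the start is answered by a barrier of 27.5 kcal/mol at ωB97M-V/def2-TZVP//B3LYP-D3(BJ)/def2-SVP in the gas phase, in electronic energy, above the complex of the two partners. The blind forecast of 17.0 kcal/mol for the barrier in electronic energy above the complex of the two partners at ωB97M-V/def2-TZVP//B3LYP-D3(BJ)/def2-SVP in the gas phase turned out 10.5 kcal/mol too low.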